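`COC(=O)C[N:4]=[N+:8]=[N-:7].C/[CH:1]=[CH:5]/C=O`

Five atoms make up the ring in which the bonds of this case change: N4, N8 and N7 of the azide, and C1 and C5 of the carbon-carbon double bond. The reaction as drawn is `COC(=O)C[N:4]=[N+:8]=[N-:7].C/[CH:1]=[CH:5]/C=O>>COC(=O)C[N:4]1[N:8]=[N:7][C@H:5](C=O)[C@H:1]1C`. As drawn, from left to right, this step is a 1,3-dipolar cycloaddition of an azide to an alkene.

The structures settle a good deal of the discussion. In `COC(=O)C[N:4]=[N+:8]=[N-:7]`, N4 carries the methylene group that leads on to the ester group, N8 bears the formal positive charge, and N7 is the terminal nitrogen with the formal negative charge. In `C/[CH:1]=[CH:5]/C=O`, C1 carries the methyl group and C5 carries the aldehyde group. Only the orientation drawn is treated here, which joins N4 to C1 and N7 to C5. Two bonds form, N4-C1 and N7-C5. C1-C5 drops to a single bond, and N4-N8 drops to a single bond as well. In `COC(=O)C[N:4]1[N:8]=[N:7][C@H:5](C=O)[C@H:1]1C` the three nitrogen atoms are closed through C5 and C1 into a ring, and the drawn structure carries no formal charges.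

What the drawing leaves open is energetic, and two conventions govern the discussion of it. What follows is electronic energy at B3LYP-D3(BJ)/def2-SVP in the gas phase, with each barrier counted from the complex of the two partners, wherever nothing else is named. The bond orders are of Wiberg's kind, in the IAO basis. The path runs in one stage.

Where along this path does the transition state lie? The transition state is reached at 44% of the stretch of the path in which the bonds change. The pairs to watch are N4 with C1 and N7 with C5. 44% into the stretch of the path in which the bonds change, the electronic energy at B3LYP-D3(BJ)/def2-SVP in the gas phase stands at 15.8 kcal/mol above the complex of the two partners; N4-C1 is 2.00 Å long (bond order 0.41), N7-C5 is 2.30 Å long (0.29). The optimised structure at this saddle point is s-cis: the oxygen of the carbonyl group on C5 lies on the same side of its bond to C5 as the double bond C1-C5.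

How high is the barrier in this case? The calculation assigns the step a barrier of 15.8 kcal/mol above the complex of the two partners, in electronic energy at B3LYP-D3(BJ)/def2-SVP in the gas phase. Beside it stands a barrier of 19.1 kcal/mol above the complex of the two partners, in electronic energy at ωB97M-V/def2-TZVP//B3LYP-D3(BJ)/def2-SVP in the gas phase.

Is this transition state early or late? Early or late is judged here by the bond orders: on average the two forming bonds have come 37% of their way at the transition state (early under 40%, late over 60%), which makes it early; the place on the way, in per cent of the stretch, is a second measure.

How do N4-C1 and N7-C5 stand on the far side of the barrier? 96% into the stretch of the path in which the bonds change, the electronic energy at B3LYP-D3(BJ)/def2-SVP in the gas phase stands at 10.7 kcal/mol below the complex of the two partners; N4-C1 is 1.51 Å long (bond order 0.92), N7-C5 is 1.67 Å long (0.85). The path goes on beyond the point at 96% of that stretch: the energy there is still 7.5 kcal/mol above the minimum at the product end of the path. For the step as a whole, the calculation arrives at a reaction energy of -18.2 kcal/mol between the minima at the two ends of the path, in electronic energy at B3LYP-D3(BJ)/def2-SVP in the gas phase.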